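`COCC[C@@:9]1([O:1]C)[N:3]=[N:6]1`

On the reacting carbon C9 sit a methoxy group, bound through O1, and a methoxyethyl chain, with the ring nitrogens N3 and N6 beside them: `COCC[C@@:9]1([O:1]C)[N:3]=[N:6]1>>COCC[C:9][O:1]C.[N:3]#[N:6]`. The step drawn here, read from left to right, is a loss of dinitrogen from a diazirine to a carbene.

Left side: the diazirine, a three-membered ring of C9, N3 and N6, with N3 and N6 joined by a double bond. C9 has four neighbours: N3, N6, O1 and the methylene carbon of the chain. It is drawn with a stereo mark only because the labels tell the two equivalent nitrogens apart; it is not a stereocentre. Right side: two molecules. One is the carbene, where C9 has two neighbours, O1 and that methylene carbon, and carries no hydrogen. The other is dinitrogen, with N3 and N6 joined by a triple bond. Gone on the right: C9-N3 and C9-N6, two bonds that break. No pair of atoms that stood apart on the left is newly bonded on the right. N3-N6 is drawn double on the left and triple on the right.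

The energies are electronic, in the gas phase; by reaction energy is meant the difference between the separate, relaxed molecules of the two sides; both levels are run on one set of geometries, from B3LYP-D3(BJ)/def2-SVP. From M06-2X/def2-TZVP to ωB97M-V/def2-TZVP this step's reaction energy goes from 0.6 kcal/mol to -2.1 kcal/mol, a shift of -2.7 kcal/mol; the reaction energy's sign turns between the two levels. Within the class, over 107 counted steps, shifts run from -2.9 kcal/mol to -1.8 kcal/mol in eight cases of ten, with a median of -2.6 kcal/mol; this step is among those counted and lies inside that span. For a further step in this class, take 2.6 kcal/mol off its reaction energy at M06-2X/def2-TZVP to estimate the one at ωB97M-V/def2-TZVP, allowing 0.8 kcal/mol (how far the span above reaches from its median); that margin is on the change of level alone. For this step the rule yields 0.6 kcal/mol less 2.6 kcal/mol, that is -2.0 kcal/mol, where ωB97M-V/def2-TZVP gives -2.1 kcal/mol, a gap of 0.1 kcal/mol, inside the margin.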